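The case opens with the drawn structures: `O[C@@H]1C[C@H:6](C(c2ccc(F)cc2)c2ccc(F)cc2)OC[C@H]1NCc1ccc2c(c1)CCO2.O=C1c2ccccc2C(=O)[N:1]1[O:7]>>O[C@@H]1C[C:6](C(c2ccc(F)cc2)c2ccc(F)cc2)OC[C@H]1NCc1ccc2c(c1)CCO2.O=C1c2ccccc2C(=O)[N:1]1[OH:7]`. The substrate carries a six-membered ring with one ring oxygen. C6 is the ring carbon joined to that oxygen, and it bears H6 and a carbon that carries two fluorophenyl rings. In the phthalimide oxyl, O7 sits on the imide nitrogen N1. On the right of the arrow, the former H6 stands on O7 and C6 is a carbon radical. The C6-H6 bond breaks and the H6-O7 bond forms.

This is a hydrogen atom transfer to the phthalimide N-oxyl radical.

The forecaster had the structures, the changing bonds, the method and the questions, and no number. The forecaster reasoned that C6 would be a good donor site. It argued that a tertiary carbon beside the ring oxygen should hold a weakened carbon-hydrogen bond. The forecaster thought that the electron-poor imide would make O7 electrophilic, and that polar effects would match well. The oxygen-hydrogen bond of the hydroxy imide was expected to be somewhat weaker than the bond lost, which should leave the step slightly endothermic. The forecaster judged that the diarylmethyl group would hinder the approach of the planar oxyl. It also assumed that contacts with the hydroxyl and amine groups or the aryl rings might stabilise the partners before reaction, and that some of this would be lost at the saddle point. Both effects were expected to raise the barrier. With a slightly endothermic step, the forecaster expected H6 to stand past the midpoint between C6 and O7. The C6-H6 bond should be stretched, and the forming H6-O7 bond should be the shorter of the two, since oxygen-hydrogen bonds were thought to be naturally shorter.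

Both energies and geometries were taken from a neural network potential named OrbMol v2. The potential was fitted to ωB97M-V/def2-TZVPD. Electronic energies were corrected by a small network trained on related steps at the potential's target DFT level. Gas-phase electronic energy is meant, measured from the two partners' complex.

The energies come first. The step carries a 10.6 kcal/mol reaction energy between the minima at either end, with the products still together as one complex. For the climb itself, the calculation gives a barrier that comes to 21.4 kcal/mol. The blind guess of 14.0 kcal/mol for the barrier lay 7.4 kcal/mol too low. The start is one located arrangement of the partners, in one conformer, which need not be the lowest.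

The geometry of the oxyl comes next, with N1-O7 of length 1.25 Å at the start of the path, N1-O7 measuring 1.32 Å in the transition structure and N1-O7 measuring 1.36 Å in the path's last minimum. The carbon-hydrogen bond shows C6-H6 measuring 1.10 Å in the path's first minimum, against C6-H6 measuring 1.28 Å at the saddle. The forecast of 1.30 Å for C6-H6 ended up 0.02 Å too long. The oxygen side offers H6-O7 measuring 0.99 Å at the end of the path, beside H6-O7 of length 1.30 Å in the transition state. The guess of 1.21 Å for H6-O7 lay 0.09 Å too short. The electronic energies contain no zero-point energy, while a hydrogen moves in this step.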